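The forecaster pictured the carbon-sulfur-oxygen unit of one molecule closing onto the carbon-carbon double bond of the other, and it reasoned from this line on the board: `CC(C)/[CH:2]=[S+:8]/[O-:5].C[C:6](C)=[CH:3]C(F)F>>CC(C)[C@@H:2]1[S:8][O:5][C@H:3](C(F)F)[C:6]1(C)C`. The step drawn here, read from left to right, is a 1,3-dipolar cycloaddition of a sulfine (a thiocarbonyl oxide) to an alkene. Partner A is `CC(C)/[CH:2]=[S+:8]/[O-:5]`, which bears C2, O5 and S8, and partner B is `C[C:6](C)=[CH:3]C(F)F`, which bears C3 and C6.

Let us read the drawing slowly. C2 carries the isopropyl group, C6 carries two methyl groups, and C3 carries the difluoromethyl group. C2-C6 and O5-C3 are the two new bonds, and they close a five-membered ring in which sulfur and oxygen stand side by side.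

The forecaster reasoned that the cost should come mainly from bending both partners toward the ring shape. It also counted the lost delocalization of the three-atom unit as a cost. The two methyl groups should make the alkene more willing to react, while the difluoromethyl group should take back part of that. The forecaster judged the barrier from that balance. It argued that C2-C6 should stay the longer of the two new contacts, since it joins the two most substituted centres. O5-C3 was expected to be the shorter. The forecaster concluded that the saddle point should be central, with both contacts still long and the ring only partly formed.

Now we go to the optimised saddle point and take the carbon-carbon contact. The structure has a C2-C6 distance of 2.24 Å at the transition state. The forecast of 2.28 Å for C2-C6 came out 0.04 Å too long, which counts as a hit. We turn to the contact between oxygen and carbon, which stands at an O5-C3 distance of 2.09 Å. The forecast of 2.10 Å for O5-C3 came out 0.01 Å too long, which counts as a hit. For comparison, the closed ring has a C2-C6 distance of 1.56 Å at the product end of the path and an O5-C3 distance of 1.41 Å.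

What does the course of the path look like? The path runs in one stage, and along the path C2-C6 and O5-C3 change together. To follow the bonds we need a common measure, and here bond orders are Wiberg bond orders in the IAO basis and charges are IAO charges, at B3LYP-D3(BJ)/def2-SVP. The new contacts show C2-C6 with a bond order of 0.38 at the transition state and O5-C3 with a bond order of 0.34. The bonds of the old frameworks show C2-S8 with a bond order of 1.30, C6-C3 with a bond order of 1.44 and S8-O5 with a bond order of 1.12. How far have the new ones come? C2-C6 stands at 39% of its change in bond order, and O5-C3 stands at 35% of its change in bond order. The two forming bonds have made 37% of their change in bond order on average. The blind forecast that the transition state would be central does not hold: the saddle point is early.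

Let us look at the electrons next. At the oxygen end, the path opens with O5 with a charge of -0.80 e at the reactant end of the path, and the saddle point has O5 with a charge of -0.69 e at the transition state. For the orbitals of the separate molecules, the calculation places the HOMO of partner A at -6.7 eV at B3LYP-D3(BJ)/def2-SVP and the LUMO of partner A at -1.9 eV at B3LYP-D3(BJ)/def2-SVP. On the other side of the board we write the HOMO of partner B at -7.1 eV at B3LYP-D3(BJ)/def2-SVP and the LUMO of partner B at -0.4 eV at B3LYP-D3(BJ)/def2-SVP. The gap from the HOMO of partner A to the LUMO of partner B at B3LYP-D3(BJ)/def2-SVP, 6.3 eV, is larger than the gap from the HOMO of partner B to the LUMO of partner A at B3LYP-D3(BJ)/def2-SVP, 5.2 eV.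

That leaves the energies. The level is ωB97M-V/def2-TZVP//B3LYP-D3(BJ)/def2-SVP in the gas phase and the energies are given in electronic energy, unless something else is named; a barrier is counted from the separated molecules. We begin with the whole step, where the calculation gives a reaction energy of -33.1 kcal/mol in electronic energy between the separate, relaxed molecules of the two sides at ωB97M-V/def2-TZVP//B3LYP-D3(BJ)/def2-SVP in the gas phase. Then we take the partners one at a time. Partner A pays 15.0 kcal/mol of electronic energy to distort partner A into its transition-state shape at B3LYP-D3(BJ)/def2-SVP in the gas phase. Partner B pays 12.1 kcal/mol of electronic energy to distort partner B into its transition-state shape at B3LYP-D3(BJ)/def2-SVP in the gas phase. Their contact at the saddle point brings an electronic interaction energy of -18.3 kcal/mol between the two distorted partners at the transition state at B3LYP-D3(BJ)/def2-SVP in the gas phase.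

How high is the pass itself? With the saddle point and the minima on both sides kept as optimised at B3LYP-D3(BJ)/def2-SVP, the barrier in electronic energy above the separated molecules in the gas phase comes to 8.9 kcal/mol at B3LYP-D3(BJ)/def2-SVP, 21.9 kcal/mol at B3LYP/6-31G(d), 20.1 kcal/mol at B3LYP-D3(BJ)/def2-TZVP, 11.6 kcal/mol at M06-2X/6-31G(d) and 21.7 kcal/mol at ωB97M-V/def2-TZVP. The blind forecast of 16.0 kcal/mol for the barrier in electronic energy above the separated molecules at ωB97M-V/def2-TZVP//B3LYP-D3(BJ)/def2-SVP in the gas phase came out 5.7 kcal/mol too low.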